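Stand with me at the reactant end of the path, where you have two molecules and no bond has started to change. Here is the reaction as drawn: `Cc1ccc([N:5]=[N+:2]=[N-:3])cc1.CO[C:9]#[CH:8]>>CO[c:9]1[n:3][n:2][n:5](-c2ccc(C)cc2)[cH:8]1`. As drawn, from left to right, this step is a 1,3-dipolar cycloaddition of an azide to an alkyne.

Read the left side slowly. In the azide, N5 carries the benzene ring with its methyl group, N2 sits in the middle of the chain, and N3 is the terminal nitrogen. In the alkyne, C8 carries the hydrogen and C9 carries the methoxy group, and the two are joined by a triple bond. Now the right side. The product holds a five-membered ring of three nitrogens and two carbons. Every atom of the left side reappears there. What has to happen? Two bonds form, N5-C8 and N3-C9. The benzene ring stays on N5, the methoxy group stays on C9, and the hydrogen stays on C8. N2 ends up between N3 and N5 inside the ring.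

Before we walk the path, two conventions. For energies, the setting, unless another is named: electronic energy, B3LYP-D3(BJ)/def2-SVP, the gas phase, with a barrier measured from the complex of the two partners. For bonds, by bond order is meant the Wiberg bond order in the IAO basis, by charge the IAO charge.

Put your eye on N5 and C8, and on N3 and C9: 1% into the stretch of the path in which the bonds change, the electronic energy at B3LYP-D3(BJ)/def2-SVP in the gas phase stands at 14.5 kcal/mol above the complex of the two partners; N5-C8 is 2.46 Å long (bond order 0.07), N3-C9 is 2.60 Å long (0.06).

Where does the transition state lie? 28% of the stretch of the path in which the bonds change lies before the transition state. How far have the two forming bonds come at that place? The two forming bonds have made 21% of their change in bond order at the transition state, on average: by that measure (under 40% early, over 60% late) it is early; where it lies on the way, in per cent of the stretch, is another measure. Which of N5-C8 and N3-C9 has come further there? At the transition state, N5-C8 and N3-C9 are about equally far along. How high is the barrier? The calculation gives a 20.6 kcal/mol barrier at B3LYP-D3(BJ)/def2-SVP in the gas phase, in electronic energy, above the complex of the two partners. Beside it stands a 25.7 kcal/mol barrier at ωB97M-V/def2-TZVP//B3LYP-D3(BJ)/def2-SVP in the gas phase, in electronic energy, above the complex of the two partners.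

Now the whole stretch. Do N5-C8 and N3-C9 change one after the other, or as a pair? Along the path N5-C8 and N3-C9 change together. N5-C8 is half changed at 53% of the stretch of the path in which the bonds change, and N3-C9 is half changed at 54% of that stretch. The path has a single stage.

Turn again to N5 and C8, and to N3 and C9: 97% into the stretch of the path in which the bonds change, the electronic energy at B3LYP-D3(BJ)/def2-SVP in the gas phase stands at 57.4 kcal/mol below the complex of the two partners; N5-C8 is 1.48 Å long (bond order 1.14), N3-C9 is 1.41 Å long (1.23). Note that the point at 97% of that stretch is not the path's end: its energy stands 16.8 kcal/mol above the minimum at the product end of the path. The calculation finds a reaction energy of -74.2 kcal/mol at B3LYP-D3(BJ)/def2-SVP in the gas phase, in electronic energy, between the minima at the two ends of the path.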